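`CC[CH:4]=[N+:8]=[N-:1].COC(=O)[C:9]#[N:7]`

Notes to self, on what the barrier means for this one step.

Start with the ring: C4, N8, N1, N7 and C9, five reacting atoms at the transition state of `CC[CH:4]=[N+:8]=[N-:1].COC(=O)[C:9]#[N:7]>>CC[C@H:4]1[N:8]=[N:1][N:7]=[C:9]1C(=O)OC`. As drawn, from left to right, this step is a 1,3-dipolar cycloaddition of a diazo compound to a cyano group.

Go through the drawing atom by atom. On the left, C4 carries an ethyl group and one hydrogen and is double-bonded to N8, which bears the formal plus charge. N1, at the end of the chain, bears the formal minus charge. The partner has the ester group on C9, and C9 is triple-bonded to N7. Two bonds form: C4-C9 and N1-N7. C4-N8 drops to a single bond. C9-N7 is a triple bond in the reactant and is drawn as a double bond in the product. The product is a neutral five-membered ring with three nitrogens in a row, N8, N1 and N7. The ester group stays on C9, and C4 is a stereocentre in the ring, with its ethyl group and its hydrogen.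

Now the questions. How high is the saddle point above the two separated molecules? Does that height stay put if I keep the geometries and change the level, and in which direction does it move? Where does the path end?

Before any number, the convention: the level is ωB97M-V/def2-TZVP//B3LYP-D3(BJ)/def2-SVP in the gas phase, the energies are given in electronic energy and a barrier is counted from the separated molecules, unless something else is named. The climb to the saddle point comes out as a 9.6 kcal/mol barrier above the separated molecules, in electronic energy at ωB97M-V/def2-TZVP//B3LYP-D3(BJ)/def2-SVP in the gas phase.

Next, the geometries stay and only the energy method changes. One set of structures, the saddle point and the minima on both sides as optimised at B3LYP-D3(BJ)/def2-SVP, gives a barrier in electronic energy above the separated molecules in the gas phase of 6.5 kcal/mol at B3LYP-D3(BJ)/def2-SVP, 5.2 kcal/mol at PBE0-D3(BJ)/def2-SVP, 8.7 kcal/mol at ωB97X-D/def2-SVP, 11.7 kcal/mol at ωB97X-D/def2-TZVP and 9.6 kcal/mol at ωB97M-V/def2-TZVP.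

Each shift gets its own line, counted against the level that made the geometry. In electronic energy in the gas phase, the change from B3LYP-D3(BJ)/def2-SVP to PBE0-D3(BJ)/def2-SVP//B3LYP-D3(BJ)/def2-SVP lowers the barrier, counted from the separated molecules, by 1.3 kcal/mol. Next, in electronic energy in the gas phase, the change from B3LYP-D3(BJ)/def2-SVP to ωB97X-D/def2-SVP//B3LYP-D3(BJ)/def2-SVP raises the barrier, counted from the separated molecules, by 2.2 kcal/mol. For the third one, in electronic energy in the gas phase, the change from B3LYP-D3(BJ)/def2-SVP to ωB97X-D/def2-TZVP//B3LYP-D3(BJ)/def2-SVP raises the barrier, counted from the separated molecules, by 5.2 kcal/mol.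

On to where the step leads. The ring closure brings a reaction energy that comes to -14.4 kcal/mol between the minima at the two ends of the path, in electronic energy at B3LYP-D3(BJ)/def2-SVP in the gas phase. The step ends on a reaction energy that comes to -20.1 kcal/mol between the minima at the two ends of the path, in electronic energy at ωB97M-V/def2-TZVP//B3LYP-D3(BJ)/def2-SVP in the gas phase.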